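Consider two esters, drawn with their products: `N#Cc1ccc([CH2:7][CH2:5][O:2][CH:9]=[O:8])cc1>>N#Cc1ccc([CH:7]=[CH2:5])cc1.[O:2]=[CH:9][OH:8]` and `C[Si](C)(C)C[CH2:7][CH2:5][O:2][CH:9]=[O:8]>>C[Si](C)(C)C[CH:7]=[CH2:5].[O:2]=[CH:9][OH:8]`. As drawn, from left to right, either reaction is an ester pyrolysis (syn elimination of an acid from a carboxylic or carbonic ester).

A single group separates the two structures, and it stands on C7: the 4-cyanophenyl member carries there a benzene ring with a cyano group para to C7, and the (trimethylsilyl)methyl member a methylene group bonded to a silicon atom with three methyl groups. Each molecule is a formate ester. C9 bears one hydrogen, is double-bonded to O8 and single-bonded to O2; O2 is bonded to the methylene carbon C5; C5 is bonded to C7, a second methylene carbon that holds H7. In both reactions H7 passes from C7 to the carbonyl oxygen O8: H7-O8 forms and H7-C7 breaks. C5-O2 breaks in the same step. C7-C5 rises to a double bond, O2-C9 rises to a double bond, and C9-O8 drops to a single bond. H7, C7, C5, O2, C9 and O8 make up the ring of six atoms at the transition state. The changed group is attached directly to a reacting atom, C7. The products are formic acid and an alkene that keeps the group on C7: a styrene in the 4-cyanophenyl member, an allylsilane in the (trimethylsilyl)methyl member.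

No structure is optimised anew in the solvent model: the geometries are the gas-phase ones; electronic energy and the level B3LYP-D3(BJ)/def2-SVP apply to every barrier here; which barrier is the lower is said only for gaps over 1.0 kcal/mol; either member's barrier starts from the reactant at its lowest located minimum. The 4-cyanophenyl member's barrier stands at 44.8 kcal/mol and the (trimethylsilyl)methyl member's at 49.3 kcal/mol in the gas phase; between the two lies a gap of 4.5 kcal/mol, the 4-cyanophenyl member being the lower. In a conductor-like polarizable continuum model of toluene, the 4-cyanophenyl member has a barrier of 44.8 kcal/mol and the (trimethylsilyl)methyl member one of 48.6 kcal/mol: the 4-cyanophenyl member has the lower barrier, by 3.8 kcal/mol. With the change of medium the 4-cyanophenyl member's barrier moves by 0.0 kcal/mol and the (trimethylsilyl)methyl member's by -0.7 kcal/mol; taken as the (trimethylsilyl)methyl member's barrier less the 4-cyanophenyl member's, the gap is +4.5 kcal/mol in the gas phase and +3.8 kcal/mol in the conductor-like model of toluene, a move of 0.7 kcal/mol. Over 157 counted pairs, made of 169 reactions of this class, the median size of a barrier's move is 0.4 kcal/mol, that of a gap's move 0.4 kcal/mol; 0.8 kcal/mol or less is the move of eight gaps in ten; 105 of the pairs have a gap that is called in the gas phase: in the conductor-like model of toluene the order is kept in 100 of these, turned round in none and too close to call in 5; this pair is among those counted. If a further pair of this class is in question, the estimate of the gap in the conductor-like model of toluene is the gap in the gas phase, to within 0.8 kcal/mol in eight cases of ten; the barriers themselves move no further in this class: 0.4 kcal/mol in the median against 0.4 kcal/mol; these numbers are on the change of medium alone, not on how true the continuum model is. This pair's own move of the gap, 0.7 kcal/mol, lies within the 0.8 kcal/mol that covers eight cases of ten; the pair's order holds: the 4-cyanophenyl member has the lower barrier in the gas phase and in the conductor-like model of toluene.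

How often such an estimate holds was counted on some computed cases of the class; for further cases it may hold less often.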